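`COC(=O)C[C:9](=[O:6])[CH2:7][Si:8](C)(C)C`

On the left of the reaction as drawn, C7 is a methylene carbon carrying the trimethylsilyl group through Si8, and its neighbour C9 is a ketone carbon with O6 as its carbonyl oxygen: `COC(=O)C[C:9](=[O:6])[CH2:7][Si:8](C)(C)C>>COC(=O)C[C:9]([O:6][Si:8](C)(C)C)=[CH2:7]`.

As drawn, from left to right, this step is a 1,3-shift of a silyl group from carbon to oxygen.

The reactant is a keto ester: a methyl ester whose carbonyl carbon is joined through one methylene group to C9. Besides O6 and C7, that methylene group is the third partner of C9. C7 carries two hydrogens, and Si8 carries three methyl groups. The product is a silyl enol ether bearing the methyl ester side chain on C9. O6 now bridges C9 and Si8, and C7 is a terminal methylene carbon with two hydrogens. The two molecules are isomers: each has the same atoms, in a different connection. Si8-O6 is the new bond on the product side. Si8-C7 is gone, the silicon passing from C7 to O6. C7-C9 rises to a double bond, and C9-O6 drops to a single bond.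

Reaction energies are differences between the reactant and the product, each at its lowest located minimum; only the level of the energy changes: the geometries are those of B3LYP-D3(BJ)/def2-SVP; the energies are electronic, in the gas phase. This step's reaction energy reads -7.7 kcal/mol at B3LYP-D3(BJ)/def2-SVP and -10.0 kcal/mol at ωB97M-V/def2-TZVP; that is a shift of -2.3 kcal/mol. Among the 203 steps counted for this class, the same change of level shifts the reaction energy by -1.8 kcal/mol in the median, by -2.6 kcal/mol to -0.4 kcal/mol in eight of ten; among those counted, this step lies inside that span. Given a further step of the class, its reaction energy at B3LYP-D3(BJ)/def2-SVP less 1.8 kcal/mol stands for the one at ωB97M-V/def2-TZVP, with a margin of 1.4 kcal/mol (how far the span above reaches from its median); the margin tells how well the one level can stand in for the other in this class, not how accurate either is. For this step the rule yields -7.7 kcal/mol less 1.8 kcal/mol, that is -9.5 kcal/mol; the value computed at ωB97M-V/def2-TZVP is -10.0 kcal/mol; 0.5 kcal/mol apart, inside the margin.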